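The ring in which the bonds change has six atoms, and the labels of the step as drawn name them: `CO/[CH:7]=[CH:9]\[CH:3]=[CH2:2].FC(F)[CH:5]=[O:6]>>CO[C@@H:7]1[CH:9]=[CH:3][CH2:2][O:6][C@@H:5]1C(F)F`. C7, C9, C3 and C2 belong to the carbon chain of `[CH2:2]=[CH:3]/[CH:9]=[CH:7]\OC`, and C5 and O6 to the carbonyl group of `[O:6]=[CH:5]C(F)F`. The methoxy group stands on C7, the difluoromethyl group on C5. The new bonds are C7-C5 and C2-O6. C9-C3 rises to a double bond, while C7-C9, C3-C2 and C5-O6 each drop to a single bond. The step drawn here, read from left to right, is a hetero-Diels-Alder reaction of a diene with a heterodienophile. With the difluoromethyl group as reference, the transition state is exo.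

How high is the barrier of this step, and what has to be fixed before that question means anything? Which energy is counted, from which zero, by which method?

To settle terms, unless something else is named, barriers are counted from the separated molecules and given in electronic energy, in the gas phase, at ωB97M-V/def2-TZVP//B3LYP-D3(BJ)/def2-SVP. On those terms the saddle point stands at a 26.7 kcal/mol barrier at ωB97M-V/def2-TZVP//B3LYP-D3(BJ)/def2-SVP in the gas phase, in electronic energy, above the separated molecules.

Is bare electronic energy the quantity to quote? With zero-point energy included, the calculation arrives at a 29.0 kcal/mol barrier at ωB97M-V/def2-TZVP//B3LYP-D3(BJ)/def2-SVP in the gas phase, in electronic energy with zero-point energy, above the separated molecules. Enthalpy comes next, with a 27.7 kcal/mol barrier at ωB97M-V/def2-TZVP//B3LYP-D3(BJ)/def2-SVP in the gas phase, in enthalpy, above the separated molecules. Free energy then brings a 43.7 kcal/mol barrier at ωB97M-V/def2-TZVP//B3LYP-D3(BJ)/def2-SVP in the gas phase, in free energy (harmonic, 1 atm), above the separated molecules.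

That leaves the soft vibrations to examine. The treatment of low modes after Grimme places each vibration's entropy between that of a harmonic oscillator and that of a free rotor, the closer to the rotor the softer the vibration, and it keeps zero-point energy and enthalpy harmonic. So treated, the step has a 43.5 kcal/mol barrier at ωB97M-V/def2-TZVP//B3LYP-D3(BJ)/def2-SVP in the gas phase, in free energy (low modes after Grimme, 1 atm), above the separated molecules.

The standard state is one further choice to check. Here the harmonic treatment yields a 41.8 kcal/mol barrier at ωB97M-V/def2-TZVP//B3LYP-D3(BJ)/def2-SVP in the gas phase, in free energy (harmonic, 1 M), above the separated molecules. The low modes after Grimme yield a 41.6 kcal/mol barrier at ωB97M-V/def2-TZVP//B3LYP-D3(BJ)/def2-SVP in the gas phase, in free energy (low modes after Grimme, 1 M), above the separated molecules.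

The same comparison can be put at the level of the geometries. There, at B3LYP-D3(BJ)/def2-SVP in the gas phase, electronic energy with zero-point energy in place of electronic energy raises the barrier, counted from the separated molecules, by 2.3 kcal/mol. Likewise, at B3LYP-D3(BJ)/def2-SVP in the gas phase, free energy (harmonic, 1 atm) in place of electronic energy raises the barrier, counted from the separated molecules, by 17.0 kcal/mol.

What does the method itself contribute, with the structures left untouched? Side by side, the barrier in electronic energy above the separated molecules in the gas phase, always with the saddle point and the minima on both sides as optimised at B3LYP-D3(BJ)/def2-SVP, comes to 20.4 kcal/mol at B3LYP-D3(BJ)/def2-SVP, 23.8 kcal/mol at M06-2X/6-311+G(d,p), 24.5 kcal/mol at ωB97X-D/def2-SVP, 29.3 kcal/mol at ωB97X-D/def2-TZVP and 26.7 kcal/mol at ωB97M-V/def2-TZVP. One at a time, set against B3LYP-D3(BJ)/def2-SVP, M06-2X/6-311+G(d,p)//B3LYP-D3(BJ)/def2-SVP raises the barrier, counted from the separated molecules, by 3.4 kcal/mol; both barriers are in electronic energy in the gas phase. Next, set against B3LYP-D3(BJ)/def2-SVP, ωB97X-D/def2-SVP//B3LYP-D3(BJ)/def2-SVP raises the barrier, counted from the separated molecules, by 4.1 kcal/mol; both barriers are in electronic energy in the gas phase. Finally, set against B3LYP-D3(BJ)/def2-SVP, ωB97X-D/def2-TZVP//B3LYP-D3(BJ)/def2-SVP raises the barrier, counted from the separated molecules, by 8.9 kcal/mol; both barriers are in electronic energy in the gas phase.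

And what of a surrounding medium? For toluene, at B3LYP-D3(BJ)/def2-SVP, in electronic energy, a conductor-like polarizable continuum model of toluene in place of the gas phase moves the barrier, counted from the separated molecules, by 0.8 kcal/mol: the two values count as about the same. With the second model, at B3LYP-D3(BJ)/def2-SVP, in electronic energy, the SMD (solvation model based on density) continuum model of toluene in place of the gas phase moves the barrier, counted from the separated molecules, by 0.5 kcal/mol: the two values count as about the same. For acetonitrile, at B3LYP-D3(BJ)/def2-SVP, in electronic energy, a conductor-like polarizable continuum model of acetonitrile in place of the gas phase raises the barrier, counted from the separated molecules, by 1.3 kcal/mol.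

Where does the step lead? The product is `CO[C@@H]1C=CCO[C@@H]1C(F)F`. The step shows a -25.3 kcal/mol reaction energy at ωB97M-V/def2-TZVP//B3LYP-D3(BJ)/def2-SVP in the gas phase, in electronic energy, between the minima at the two ends of the path. It also shows a -21.3 kcal/mol reaction energy at B3LYP-D3(BJ)/def2-SVP in the gas phase, in electronic energy, between the minima at the two ends of the path.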